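`C[N+:4]([B-:7](F)(F)[CH2:6][C:8](C#N)=[CH2:3])=[CH2:1]>>C[N:4]([B:7](F)F)[CH2:1][CH2:3][C:8](C#N)=[CH2:6]`

`C[N+:4]([B-:7](F)(F)[CH2:6][C:8](c1c(F)c(F)c(F)c(F)c1F)=[CH2:3])=[CH2:1]>>C[N:4]([B:7](F)F)[CH2:1][CH2:3][C:8](c1c(F)c(F)c(F)c(F)c1F)=[CH2:6]`

The pair shown is made of two reactions of a single class: each time, from left to right as drawn, a transfer of the allyl group from boron to the imine carbon within the adduct of an allylborane with an imine, over a ring of six, giving an aminoborane.

Common to both reactions are the six labelled atoms N4, B7, C6, C8, C3 and C1 and the bonds that change between them. On the left-hand side of each member stands one molecule. B7 carries two fluorine atoms and a formal negative charge, and it is bonded to N4 and to the methylene carbon C6. N4 carries a methyl group and a formal positive charge and is doubly bonded to the methylene carbon C1. C6 is bonded to C8, and C8 is doubly bonded to the terminal carbon C3. On the right-hand side stands again one molecule, now with no formal charges: N4 is bonded to its methyl group, to B7 and to C1, and the neighbours of B7 are N4 and the two fluorine atoms. The new bond is C3-C1, between the imine carbon of the left-hand side and the terminal alkene carbon. C6-B7 is lost. C8-C6 rises to a double bond, and C6 becomes a terminal methylene carbon. C3-C8 drops to a single bond, and N4-C1 drops to a single bond. The one group that is changed stands on C8: a cyano group in the cyano member, a pentafluorophenyl group in the pentafluorophenyl member. On each side this group is bonded directly to C8, an atom whose bonds change, and C8 is the neighbour of both C3 and C6.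

The level B3LYP-D3(BJ)/def2-SVP and electronic energy are common to the four reaction energies; one definition serves both members: right-hand side less left-hand side, taken between the reactant and the product, each at its lowest located minimum; which member has the lower, that is the more negative, reaction energy is said only for differences above 1.0 kcal/mol; structures are not part of the comparison: reactants and products are the gas-phase ones in both media.

For the reaction energy in the gas phase the calculation returns -20.4 kcal/mol for the cyano member and -23.8 kcal/mol for the pentafluorophenyl member; the two differ by 3.4 kcal/mol, with the pentafluorophenyl member the lower.

The cyano member has a reaction energy of -16.6 kcal/mol in a conductor-like polarizable continuum model of acetonitrile, the pentafluorophenyl member one of -18.0 kcal/mol; the two differ by 1.4 kcal/mol, with the pentafluorophenyl member the lower.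

Run the pentafluorophenyl member's reaction forwards and the cyano member's backwards, on paper: the energy of that exchange is the pentafluorophenyl member's reaction energy less the cyano member's.

The cyano member's reaction energy shifts by +3.8 kcal/mol between the gas phase and the conductor-like model of acetonitrile; the pentafluorophenyl member's shifts by +5.8 kcal/mol; with its sign, the difference is -3.4 kcal/mol before and -1.4 kcal/mol after the change, 2.0 kcal/mol apart.

Within the class (182 counted pairs from 134 reactions), one reaction energy shifts by 5.5 kcal/mol and a pair's difference by 0.6 kcal/mol (median sizes); in eight pairs out of ten the difference changes by 1.2 kcal/mol at most; a lower member is named in the gas phase in 102 pairs; in the conductor-like model of acetonitrile that member stays lower in 86, gives way in none, and the call is too close in 16; this pair was itself counted for the class.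

For one more pair from the class, carry the difference in the gas phase over unchanged; eight times out of ten the difference in the conductor-like model of acetonitrile lies within 1.2 kcal/mol of that; in 86 of the 102 ranked pairs the lower member stays the same; for a single reaction energy the median shift is 5.5 kcal/mol: at least twice a difference's 0.6 kcal/mol; the accuracy of the continuum model is not what these counts test.

This pair: a change of 2.0 kcal/mol in the difference, outside the 1.2 kcal/mol that covers eight pairs in ten; the pentafluorophenyl member stays the lower member, in the gas phase and in the conductor-like model of acetonitrile.

How often such an estimate holds was counted on some computed cases of the class; for further cases it may hold less often.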